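Study notes, one step: `C[C:3](=O)[C@@H:5](C)/[C:9](N)=[N:6]/O>>C[C:3](=O)[N:6](O)/[C:9](N)=[CH:5]\C`.

Seeing these structures, the forecaster thought of an intramolecular acyl migration. The drawing fixes the atoms involved. C3 is the carbonyl carbon of the acetyl group, and it starts out bonded to C5. C5 is the stereogenic carbon and carries a methyl group and a hydrogen. C9 carries the amino group, and N6 carries the hydroxyl group. As drawn, C5-C3 breaks and C3-N6 forms, while C5-C9 rises to a double bond and C9-N6 drops to a single bond. The product therefore has the acetyl group and the hydroxyl group together on N6.

The forecaster pictured a cyclic arrangement of four atoms: C3, C5, C9 and N6. The carbonyl carbon would be partly bonded to the carbon it leaves and to the nitrogen it reaches. The forecaster reasoned that C3 must become roughly tetrahedral on the way. It thought the carbonyl oxygen could give only modest help with the developing charge separation. It also thought the nitrogen lone pair and the amino group on C9 would help. The forecaster judged that no external base would assist. It reasoned that the climb should lie in the typical range for concerted acyl shifts.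

For the geometry, the forecaster expected both partial bonds to be stretched far beyond normal single-bond lengths. It reasoned that a carbon-nitrogen bond would be intrinsically the shorter kind, so C3-N6 should be slightly shorter than C5-C3. The forecaster expected roughly equal progress of bond breaking and bond making. It expected the acyl carbon to sit roughly midway between its two partners. The forecaster concluded that the transition state should be essentially central.

Now the calculation. It locates the saddle point with a single imaginary frequency of 440i cm-1. What does the motion across the saddle consist of? C5-C3 makes up 91% of the stretching of the two forming and breaking bonds in the imaginary mode, and C3-N6 makes up 9% of the stretching of the two forming and breaking bonds in the imaginary mode.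

Next come the two lengths, starting with the bond that breaks. The path opens with C5-C3 measuring 1.54 Å at the reactant end of the path. Then the optimised geometry has C5-C3 measuring 2.03 Å at the transition state. The forecast of 2.05 Å for C5-C3 was 0.02 Å too long, which counts as a hit.

Over to the new bond on nitrogen. The same geometry has C3-N6 measuring 1.61 Å. The forecast of 1.92 Å for C3-N6 was 0.31 Å too long. The path closes with C3-N6 measuring 1.38 Å at the product end of the path.

How high is the climb to this geometry? For the energies, unless something else is named, an energy here is an electronic energy at ωB97M-V/def2-TZVP on geometries from B3LYP-D3(BJ)/def2-SVP in the gas phase, and a barrier is counted from the minimum at the reactant end of the path. The barrier in electronic energy above the minimum at the reactant end of the path in the gas phase, always with the saddle point and the minima on both sides as optimised at B3LYP-D3(BJ)/def2-SVP, comes to 52.0 kcal/mol at B3LYP-D3(BJ)/def2-SVP, 53.9 kcal/mol at M06-2X/def2-TZVP and 53.9 kcal/mol at ωB97M-V/def2-TZVP. The blind forecast of 39.0 kcal/mol for the barrier in electronic energy above the minimum at the reactant end of the path at ωB97M-V/def2-TZVP//B3LYP-D3(BJ)/def2-SVP in the gas phase was 14.9 kcal/mol too low. The whole step comes with a reaction energy of 9.2 kcal/mol in electronic energy between the minima at the two ends of the path at ωB97M-V/def2-TZVP//B3LYP-D3(BJ)/def2-SVP in the gas phase.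

Now the electrons. Charges are IAO charges and bond orders are Wiberg bond orders in the IAO basis, at B3LYP-D3(BJ)/def2-SVP. I start with the three atoms at the heart of the shift. The reactant has C3 with a charge of 0.39 e at the reactant end of the path, C5 with a charge of -0.15 e and N6 with a charge of -0.23 e. The same three atoms then have C3 with a charge of 0.39 e at the transition state, C5 with a charge of -0.29 e and N6 with a charge of -0.10 e.

How far have the bonds come at the saddle point? The two bonds that carry the acyl group show a C3-N6 bond order of 0.71 and a C5-C3 bond order of 0.48. The other two bonds of the ring show a C5-C9 bond order of 1.13 and a C9-N6 bond order of 1.22. C3-N6 stands at 60% of its change in bond order, and C5-C3 stands at 50% of its change in bond order. On average the two forming and breaking bonds stand at 55% of their change in bond order. The calculation adds a synchronicity of 0.92 at the transition state. The blind forecast that the transition state would be central holds: this is a central transition state.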